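What changes between the two sides of this step, atom by atom?

Start with the drawing, with the reacting atoms labelled: `C[N@@+:9](c1ccc(Br)cc1)([CH2:6][C:1]#[CH:4])[O-:2]>>C[N:9](c1ccc(Br)cc1)[O:2][CH:4]=[C:1]=[CH2:6]`.

The step drawn here, read from left to right, is a [2,3] shift of propargylamine N-oxides to O-allenyl hydroxylamines.

On the left stands a molecule with two formal charges. N9 is positive and bears a methyl group, a phenyl ring with bromine para to the nitrogen, the negatively charged oxygen O2 and the methylene carbon C6. It is drawn as a stereocentre. C6 is attached to C1, and C1 is joined by a triple bond to C4, the terminal alkyne carbon with its one hydrogen. Read along the bonds, the reacting atoms make an open chain: O2, N9, C6, C1, C4.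

On the right stands an uncharged molecule. O2 now links N9 to C4, and C4, C1 and C6 make up an allene, with C6 as its methylene end.

One bond forms and one breaks. The new bond is C4-O2, which joins the two ends of that open chain. The bond that is gone is C6-N9, which takes the whole three-carbon unit off the nitrogen. Within that unit, C1-C6 rises to a double bond, and C4-C1, a triple bond on the left, drops to a double bond. N9 has no stereo mark on the right.

The class is one in which one molecule becomes another; everything here is at B3LYP-D3(BJ)/def2-SVP in the gas phase, the geometries and harmonic frequencies too; both reaction energies are taken between the reactant and the product, each at its lowest located minimum, the reactant side's energy being taken off the product side's; 298.15 K, every species an ideal gas at 1 atm; the entropy term means minus the temperature times the entropy of the product side less that of the reactant side, so lost entropy shows as a plus.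

This step's reaction energy: -25.9 kcal/mol in electronic energy, -27.6 kcal/mol in free energy; the correction is -1.7 kcal/mol.

-1.6 kcal/mol is the entropy term by itself: with the count of molecules unchanged, translation carries over and rotation nearly so; zero-point energy and thermal enthalpy make up the other -0.1 kcal/mol of the correction.

For the 17,607 computed steps of whatever class in which one molecule becomes another, the largest with 26 non-hydrogen atoms, the corrections centre on a median of +0.1 kcal/mol, with four in five between -1.6 kcal/mol and +3.1 kcal/mol; without a class to go by, the rule by the count of molecules gives the estimate: the electronic reaction energy itself, with a margin of 3.0 kcal/mol.

The 36 steps counted for this class have their median correction at -1.8 kcal/mol, and four in five of the corrections lie between -2.7 kcal/mol and -1.6 kcal/mol; the step told here stands inside that range.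

On a further step of the class the estimate of the reaction energy in free energy is its electronic reaction energy less 1.8 kcal/mol, with a margin of 0.9 kcal/mol, that range's farthest reach from its median, which covers at least four in five of the counted steps; such a margin covers the correction alone and says nothing of how accurate either reaction energy is.

Worked on this step, the rule by the count of molecules keeps -25.9 kcal/mol; the calculation has -27.6 kcal/mol; the two lie 1.7 kcal/mol apart, inside the count's margin of 3.0 kcal/mol.

With the class's median instead, -25.9 kcal/mol less 1.8 kcal/mol makes -27.7 kcal/mol, 0.1 kcal/mol away from the computed -27.6 kcal/mol, inside the class's margin of 0.9 kcal/mol; here the class's rule comes nearer. This step's electronic reaction energy is better taken from ωB97M-V/def2-TZVP, which on the same geometries gives -18.6 kcal/mol.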